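In the reactant `[H]/[N:3]=[N:9]/[CH:4](N)[NH:7][CH:6](N)N`, two saturated carbons are joined through the bridging nitrogen N7. C6 carries two amino groups, N7 and the hydrogen H6. C4 carries one amino group, N7, the hydrogen H4 and the azo unit that begins at N9 and ends at N3. The products are `[H]/[N:3]=[N:9]/[C-:4](N)[NH+:7]=[C:6](N)N` and `[H][H]`. As drawn, C6-H6 breaks, C4-H4 breaks and H4-H6 forms, while C6-N7 rises to a double bond. The organic product is drawn with a negative formal charge on C4 and a positive one on N7. The reacting atoms H6, C6, N7, C4 and H4 make up a ring of five atoms at the transition state.

What would one anticipate from these structures alone? The forecaster reasoned that the nitrogen lone pairs around C6 would give H6 the character of a hydride. It reasoned that the azo group on C4 could take up negative charge, so that H4 would leave as a proton. The forecaster argued that the departure of the hydride would be the one with the strongest assistance, so C6-H6 should stretch first and H4-H6 should grow only as H6 arrives. C4-H4 was expected to let go afterwards, and the forecaster pictured two stages passing over one saddle point. The forecaster thought that separating charge with no solvent around would be costly, so the transition state should resemble the product. For the height of the barrier, the forecaster judged that loss of dihydrogen from saturated carbons would be demanding. It reasoned that the push and pull of the two carbons would give some relief, and that the charge separation would take that relief away again.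

Two conventions are needed to follow the path: bond orders are Wiberg bond orders in the IAO basis, and unless something else is named, an energy here is an electronic energy at B3LYP-D3(BJ)/def2-SVP in the gas phase, and a barrier is counted from the minimum at the reactant end of the path.

The three bonds to hydrogen are what to look at on the reactant side of the saddle point. The calculation gives this situation: at 26% of the stretch of the path in which the bonds change the electronic energy at B3LYP-D3(BJ)/def2-SVP in the gas phase is 41.4 kcal/mol above the minimum at the reactant end of the path, with H4-H6 at 1.21 Å (bond order 0.24), C4-H4 at 1.33 Å (0.64), C6-H6 at 1.53 Å (0.54). Where does the saddle point lie relative to this? In the calculation, the transition state comes at 41% of the stretch of the path in which the bonds change. Its height comes out as a barrier of 47.1 kcal/mol in electronic energy above the minimum at the reactant end of the path at B3LYP-D3(BJ)/def2-SVP in the gas phase. On the same geometries the second method gives a barrier of 60.7 kcal/mol in electronic energy above the minimum at the reactant end of the path at ωB97M-V/def2-TZVP//B3LYP-D3(BJ)/def2-SVP in the gas phase. On the height: the blind forecast of 52.0 kcal/mol for the barrier in electronic energy above the minimum at the reactant end of the path at B3LYP-D3(BJ)/def2-SVP in the gas phase came out 4.9 kcal/mol too high. On the position of the saddle point: the blind forecast that the transition state would be late does not hold: judged by how far the bond changes have come, the transition state is central.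

The sequence of the three bonds can be asked of their midpoints. According to the calculation, C6-H6 reaches half of its change at 31% of the stretch of the path in which the bonds change, C4-H4 reaches half of its change at 37% of that stretch, and H4-H6 reaches half of its change at 40% of that stretch. On the sequence: the blind forecast that C6-H6 would change before H4-H6 along the path has the numbers leaning its way: they put C6-H6 ahead, though not by enough on every measure for a firm call. On the shape of the path: the forecast that the path would run in two stages does not hold: the path has a single stage.

Beyond the saddle point the thing to look at is the distance of the dihydrogen unit from the two carbons. The calculation shows that at 76% of the stretch of the path in which the bonds change the electronic energy at B3LYP-D3(BJ)/def2-SVP in the gas phase is 39.0 kcal/mol above the minimum at the reactant end of the path, with H4-H6 at 0.81 Å (bond order 0.84), C4-H4 at 1.84 Å (0.13), C6-H6 at 2.14 Å (0.06).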